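In `C[C:1](C)(/[CH:3]=[CH:9]/c1cccc([N+](=O)[O-])c1)[O:4][C:8]#[N:6]>>C[C:1](C)=[CH:3][C@H:9](c1cccc([N+](=O)[O-])c1)[N:6]=[C:8]=[O:4]`, N6-C9 forms. O4-C1 breaks in the same step. As drawn, from left to right, this step is a [3,3]-sigmatropic rearrangement of an allylic cyanate or thiocyanate to an isocyanate or isothiocyanate. The reactant is an allylic cyanate. Its C1 carries two methyl groups, O4 and C3, and holds no hydrogen. C3 and C9 are joined by a double bond drawn trans, each of these two carbons bears one hydrogen, and C9 also bears a phenyl ring with a nitro group meta to the point of attachment. O4 is joined to C8, and C8 is joined by a triple bond to N6, a terminal nitrogen with no further substituent. The product is an allylic isocyanate, in which N6 stands on C9 and O4 is the terminal atom of the chain N6, C8, O4. In the carbon chain, C3-C9 drops to a single bond and C1-C3 rises to a double bond, with the two methyl groups on its C1 end. In the other chain, C8-O4 rises to a double bond, and N6-C8, triple in the reactant, is a double bond in the product. C9 is a stereocentre in the product, carrying hydrogen, the aryl ring, C3 and N6, and it is drawn in one configuration. At the saddle point the reacting atoms form a ring of six atoms: C1, C3, C9, N6, C8 and O4. Every structure stays as optimised in the gas phase; a solvent model changes the energy alone; the level is B3LYP-D3(BJ)/def2-SVP throughout, and the kind of energy is electronic; each barrier stands above the reactant at its lowest located minimum. For this step the calculation gives a barrier of 7.3 kcal/mol in a conductor-like polarizable continuum model of acetonitrile and of 6.9 kcal/mol in the SMD (solvation model based on density) continuum model of acetonitrile, a shift of -0.4 kcal/mol with the change of model. With 384 steps of this class counted, eight of ten shifts lie from -1.3 kcal/mol to -0.3 kcal/mol, around a median of -0.7 kcal/mol; this step is one of the counted; it lies within that span. For a further step that belongs to this class, the estimate of the barrier in the SMD model of acetonitrile is the value in the conductor-like model of acetonitrile less 0.7 kcal/mol, the margin being 0.6 kcal/mol (so far does the span reach from its median); that margin is on the change of model alone; the margin of this class is larger than half of its median shift (0.6 kcal/mol against 0.7 kcal/mol): in eight of ten counted steps the barrier shifts the same way, by -1.3 kcal/mol at one end and -0.3 kcal/mol at the other. Taking this step as the case, 7.3 kcal/mol less 0.7 kcal/mol is 6.6 kcal/mol, and the calculation in the SMD model of acetonitrile has 6.9 kcal/mol, so that 0.3 kcal/mol lies between the two, inside the margin; without the 0.7 kcal/mol of the rule the gap is 0.4 kcal/mol.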